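What can be said of `C[C:5](=O)[C@@:1]1(C)[CH:3]=[CH:8][C:6](Br)=[CH:7]1` before anything moves? C1 bears two groups: a methyl group and the acetyl group, whose carbonyl carbon is C5. Its ring neighbours are C3 and C7, each with a hydrogen. C7 is bonded to C6, which bears the bromine. C3 is bonded to C8, another carbon with a hydrogen, and C8 is bonded to C6. The ring has five carbons, and its two double bonds are C3-C8 and C6-C7.

What must happen for the acetyl group to leave C1? C5-C1 has to break, and C5 needs a new partner. Two neighbours are on offer. One route is drawn as `C[C:5](=O)[C@@:1]1(C)[CH:3]=[CH:8][C:6](Br)=[CH:7]1>>C[C:5](=O)[C@@H:3]1[C:1](C)=[CH:7][C:6](Br)=[CH:8]1`: the shift to the remote carbon, in which C5-C3 forms. The other is drawn as `C[C:5](=O)[C@@:1]1(C)[CH:3]=[CH:8][C:6](Br)=[CH:7]1>>C[C:5](=O)[C@H:7]1[C:1](C)=[CH:3][CH:8]=[C:6]1Br`: the shift towards the group, in which C5-C7 forms. The ring has to answer in each case. On the shift to the remote carbon, C1-C7 and C8-C6 rise to double bonds, and C3-C8 and C6-C7 drop to single bonds. On the shift towards the group, C1-C3 and C6-C8 rise to double bonds, and C7-C6 and C8-C3 drop to single bonds.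

Where does the acetyl group end up? In `C[C:5](=O)[C@H:3]1[CH:8]=[C:6](Br)[CH:7]=[C:1]1C` it stands on C3, between C1 and C8. In `C[C:5](=O)[C@H:7]1[C:1](C)=[CH:3][CH:8]=[C:6]1Br` it stands on C7, between C1 and the bromine-bearing C6. The methyl group stays on C1 in both.

What could be foretold from these drawings alone? The forecaster reasoned that bromine would stabilise negative charge on the ring a little better at C7 than at C3. It expected an opposing effect to outweigh this, with the acetyl group having to approach a carbon flanked by the bromine. The remote route would keep the acetyl group beside C8, a carbon with hydrogen alone. The forecaster expected that the shift to the remote carbon would have the lower barrier.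

Here the level is ωB97M-V/def2-TZVP//B3LYP-D3(BJ)/def2-SVP in the gas phase, energies are told in electronic energy and a barrier is measured from the reactant at its lowest located minimum, save where something else is named. The blind forecast that the shift to the remote carbon path would have the lower barrier does not hold: the barrier in electronic energy above the reactant at its lowest located minimum at ωB97M-V/def2-TZVP//B3LYP-D3(BJ)/def2-SVP in the gas phase on the shift to the remote carbon path, 21.4 kcal/mol, and that on the shift towards the group path, 21.9 kcal/mol, are about the same.

How wide is the gap, stated on its own? The barrier in electronic energy above the reactant at its lowest located minimum at ωB97M-V/def2-TZVP//B3LYP-D3(BJ)/def2-SVP in the gas phase of the shift towards the group path and that of the shift to the remote carbon path lie 0.5 kcal/mol apart, which counts as about the same. Can a name then go to one of the two? The shift to the remote carbon path and the shift towards the group path lie too close to name a winner.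

What do the two saddle points look like? The carbonyl carbon is the atom to watch: where does C5 stand between its old neighbour and its new one? C5-C3 at the transition state of the shift to the remote carbon path, 1.94 Å, and C5-C1, 1.94 Å, are about the same. C5-C7 at the transition state of the shift towards the group path, 1.93 Å, and C5-C1, 1.93 Å, are about the same.

Distance is one measure and bond order is another, and the second needs a definition. Bond orders are Wiberg bond orders in the IAO basis, at B3LYP-D3(BJ)/def2-SVP. How far has the new bond come? C5-C3 stands at 42% of its change in bond order at the transition state of the shift to the remote carbon path, and C5-C7 stands at 43% of its change in bond order at the transition state of the shift towards the group path. Does either saddle point sit towards one end of its path? The transition state is central in both paths. And the bond that breaks? The two paths are about the same in the C5-C1 distance and the share of its change in bond order that C5-C1 has made, all at the transition state.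

What stays distinct is the receiving carbon: C3 on one route, C7 on the other, and the product that comes with it. Do the products tell the two apart in energy? The reaction energy in electronic energy between the reactant and the product, each at its lowest located minimum at ωB97M-V/def2-TZVP//B3LYP-D3(BJ)/def2-SVP in the gas phase on the shift to the remote carbon path, -2.5 kcal/mol, and that on the shift towards the group path, -2.8 kcal/mol, are about the same.

One check remains, a second set of barriers for the same two saddle points. The barrier in electronic energy above the reactant at its lowest located minimum at B3LYP-D3(BJ)/def2-SVP in the gas phase on the shift to the remote carbon path, 18.7 kcal/mol, and that on the shift towards the group path, 18.9 kcal/mol, are about the same.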